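Question: when the acid carbonyl of `C/C=C(/N)CC(=O)O` adds across the neighbouring carbon-carbon double bond to give `C[C@H]1O[C@@]2(O)C[C@@]12N`, what does the transition state look like and how high is the barrier?

The forecaster thought at once of an intramolecular thermal cycloaddition of a carbonyl group onto an alkene. The labelled reaction is `C/[CH:6]=[C:3](/N)C[C:1](O)=[O:9]>>C[C@H:6]1[O:9][C@@:1]2(O)C[C@:3]21N`. In the drawn structures C1 is the carbonyl carbon of the acid and O9 its carbonyl oxygen. C3 is the alkene carbon that carries the amino group, and C6 is the alkene carbon that carries the methyl group. C1-C3 forms and C6-O9 forms. C3-C6 drops to a single bond and C1-O9 drops to a single bond. The product as drawn has a four-membered ring with one oxygen in it and a three-membered carbon ring, and the two rings share the edge between C1 and C3. C1 ends up carrying both the ring oxygen and the hydroxyl group.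

The forecaster reasoned that a suprafacial addition of this kind is unfavourable by orbital symmetry, so the barrier should be very high. It reasoned further that the polarity of the two partners is mismatched. In the forecaster's view the amino group should push electron density toward C6, yet C6 would have to bond to oxygen. The forecaster argued that C3 would rather take up positive charge, while it would have to bond to the electrophilic carbonyl carbon. The forecaster judged that two small fused rings and the lost conjugation of the acid should make the step cost much energy, so the transition state was expected to come late and to look like the product. The forecaster expected the carbon-carbon contact to be the tighter of the two new contacts, while the oxygen was expected to be still swinging in over a longer distance.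

Now the geometry of the saddle point, where the reacting atoms form a ring of four atoms. The optimised structure has a C1-C3 distance of 2.18 Å at the transition state, set against a C1-C3 distance of 1.51 Å at the product end of the path. For this carbon-carbon contact, the blind forecast of 2.00 Å for C1-C3 at the transition state came out 0.18 Å too short. The second new contact is the one from the carbonyl oxygen to the methyl-bearing carbon. Here the calculation finds a C6-O9 distance of 1.61 Å, and the bond ends as a C6-O9 distance of 1.47 Å at the product end of the path. The blind forecast of 2.25 Å for C6-O9 at the transition state came out 0.64 Å too long.

How far has each new bond come by then? A word on the measures used: charges are IAO charges and bond orders are Wiberg bond orders in the IAO basis, at B3LYP-D3(BJ)/def2-SVP. By these measures C1-C3 has made 32% of its change in bond order at the transition state, and C6-O9 has made 75% of its change in bond order. Counting both, on average the two forming bonds stand at 54% of their change in bond order. On the place of the saddle point along the path, the blind forecast that the transition state would be late does not hold: the transition state is central.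

What remains is the height of the climb. The convention is this: energies are given in electronic energy at ωB97M-V/def2-TZVP//B3LYP-D3(BJ)/def2-SVP in the gas phase, unless something else is named, and a barrier is counted from the minimum at the reactant end of the path. The product end of the path lies at a 49.5 kcal/mol reaction energy in electronic energy between the minima at the two ends of the path at ωB97M-V/def2-TZVP//B3LYP-D3(BJ)/def2-SVP in the gas phase. The computed climb to the saddle point is an 82.7 kcal/mol barrier in electronic energy above the minimum at the reactant end of the path at ωB97M-V/def2-TZVP//B3LYP-D3(BJ)/def2-SVP in the gas phase. As to that height, the blind forecast of 54.0 kcal/mol for the barrier in electronic energy above the minimum at the reactant end of the path at ωB97M-V/def2-TZVP//B3LYP-D3(BJ)/def2-SVP in the gas phase came out 28.7 kcal/mol too low.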